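The forecaster could see the structures and the bonds that change, and it could see no number of the calculation. What lay before it was one step, drawn with labels on the reacting atoms: `[CH2:1]=[O+:3][O-:7].COc1cccc([CH:5]=[CH2:2])c1>>COc1cccc([C@@H:5]2[CH2:1][O:3][O:7][CH2:2]2)c1`. The step drawn here, read from left to right, is a 1,3-dipolar cycloaddition of a carbonyl oxide to an alkene. Partner A is `[CH2:1]=[O+:3][O-:7]`, which bears C1, O3 and O7, and partner B is `[CH2:2]=[CH:5]c1cccc(OC)c1`, which bears C2 and C5. In partner B, C5 bears the aromatic ring and C2 is the terminal methylene carbon, and the ring carries a methoxy group meta to the vinyl group. Two bonds form, C1-C5 and O7-C2. As drawn, C1-O3 drops to a single bond and C5-C2 drops to a single bond. O3 and O7 stay bonded to each other. The product is drawn with a five-membered ring that holds two adjacent oxygens.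

The forecaster reasoned that the carbonyl oxide was strongly polarized. It reasoned that O7 was the nucleophilic end and that C1 was the electrophilic end. It expected O7 to begin bonding to C2 and to push electron density toward C5. The aryl ring should stabilize the developing charge at C5, which the forecaster mistakenly took to be positive, although such a push of electron density would make it negative. C1 was expected to close onto C5 somewhat later. O7-C2 should therefore be the shorter forming bond at the transition state, and C1-C5 should be considerably longer. The forecaster thought carbonyl oxides very reactive and expected the conjugated alkene to lower the intrinsic barrier. Both forming bonds should still be long at the saddle point, so the forecaster concluded that the transition state would sit early, closer to the reactant complex than to the product.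

The geometry of the saddle point is the natural place to begin the comparison. For the new carbon-carbon contact, the optimised structure has C1-C5 measuring 2.44 Å at the transition state. The forecast of 2.45 Å for C1-C5 was 0.01 Å too long, which counts as a hit. The contact between oxygen and carbon appears in the same structure with O7-C2 measuring 2.37 Å. The forecast of 2.05 Å for O7-C2 was 0.32 Å too short. As a point of reference, the product has C1-C5 measuring 1.54 Å at the product end of the path and O7-C2 measuring 1.42 Å.

Distances alone leave open how much bonding is present at the saddle point, and a second measure is needed for that question. Charges are IAO charges and bond orders are Wiberg bond orders in the IAO basis, at B3LYP-D3(BJ)/def2-SVP. In those terms the two forming bonds show a bond order of 0.20 for C1-C5 at the transition state and a bond order of 0.20 for O7-C2. The two bonds drawn double in the reactants stand at a bond order of 1.43 for C1-O3 and a bond order of 1.66 for C5-C2. Expressed as progress, the two forming bonds have made 20% of their change in bond order on average. The blind forecast that the transition state would be early holds: the saddle point is early. Between the two molecules, partner A has taken up 0.05 e of charge at the transition state, and partner B has given up 0.05 e of charge at the transition state.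

The energies remain to be considered, and they require a stated convention. The level is ωB97M-V/def2-TZVP//B3LYP-D3(BJ)/def2-SVP in the gas phase and the energies are given in electronic energy, unless something else is named; a barrier is counted from the complex of the two partners. Across the whole step, the calculation gives a reaction energy of -58.5 kcal/mol in electronic energy between the minima at the two ends of the path at ωB97M-V/def2-TZVP//B3LYP-D3(BJ)/def2-SVP in the gas phase. The crossing itself requires a barrier of 4.5 kcal/mol in electronic energy above the complex of the two partners at ωB97M-V/def2-TZVP//B3LYP-D3(BJ)/def2-SVP in the gas phase. The blind forecast of 7.0 kcal/mol for the barrier in electronic energy above the complex of the two partners at ωB97M-V/def2-TZVP//B3LYP-D3(BJ)/def2-SVP in the gas phase was 2.5 kcal/mol too high.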